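Here is the step: `[Rh+2:4]<-1<-2<-3<-4(<-[cH]5[cH]1[cH]4[cH]3[cH-]25)([O:3]C(C(C)(C)C)=[O:5])<-[n:1]1c(cc(cc1-c1ccccn1)-c1ccoc1)-c1[cH:6]cc(Cl)s1>>[Rh+2:4]<-1<-2<-3<-45(<-[cH]6[cH]1[cH]2[cH-]3[cH]64)(<-[O:3]=C(C(C)(C)C)[OH:5])<-[n:1]1c(cc(cc1-c1sc(Cl)c[c:6]15)-c1cocc1)-c1ccccn1`. You asked how tall its barrier is, and the answer starts at the far end of the structure. Begin at the chlorine, on the thiophene carbon bonded to sulfur. Go round the ring away from sulfur, past a carbon with its hydrogen, and you reach C6, which carries H6. The next ring carbon joins the thiophene to a pyridine ring, which also bears a furan ring opposite N1 and a second pyridine ring on its other flank. N1 sits on the metal. At the start Rh4 holds cyclopentadienyl and pivalate. O3 is the pivalate oxygen on the metal, and O5 hangs free. It is not drawn, but at the start C6 is in contact with Rh4. The step is a carbon-hydrogen cleavage at rhodium in which a bound carboxylate takes the hydrogen. As drawn, Rh4-C6 and H6-O5 form, and C6-H6 breaks. Behind energies and geometries stands OrbMol v2 (a neural network potential). The whole holds one positive charge, and the counterion was left out.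

The forecaster saw the drawing, the type of step and a note on the start, and no number. It took the centre for a cationic half-sandwich with a bare ring, and it judged O5 a strongly basic free oxygen waiting beside H6. With C6 already touching Rh4, it reasoned that no ligand had to leave and the thiophene had little turning to do, which pointed to a modest barrier, with the electrophilic metal drawing on the C6 bond as O5 pulled H6 away in a concerted shuttle. It allowed the thiophene position reasonable acidity, though that carbon stood away from sulfur, and it saw some twist needed to bring the thiophene into plane. For the end it weighed a strong metal-aryl bond against neutral pivalic acid held through its carbonyl oxygen, a weaker hold than a carboxylate's, and settled on mild exothermicity. It pictured a fairly central saddle point, slightly late in metal-carbon bonding, with Rh4-C6 almost formed and C6-H6 well stretched.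

Now the calculation. OrbMol v2 imitates ωB97M-V/def2-TZVPD; a small network taught at this level on like steps corrected the electronic energies. The barrier starts from the form with one free carboxylate arm, not from the chelate. The zero is the starting form, in gas-phase electronic energy. The step climbs a barrier that comes to 7.3 kcal/mol. The path started from one starting conformer. The guess for the barrier, 13.0 kcal/mol, turned out 5.7 kcal/mol too high. The end lies 16.6 kcal/mol below the start. For end minus start the guess stood at -4.0 kcal/mol, 12.6 kcal/mol too high. Electronic energies include no zero-point energy, while a hydrogen moves in this step. Follow H6 first. At the start C6-H6 is 1.08 Å, at the saddle point 1.24 Å. For C6-H6 in the transition structure the forecast came to 1.34 Å, 0.10 Å too long. H6-O5 goes from 1.41 Å at the saddle to 0.98 Å at the end. The angle C6-H6-O5 measures 170° at the saddle point. Then turn to the metal. Rh4-C6 moves from 2.50 Å at the start to 2.22 Å in the transition state and to 2.01 Å at the end. On Rh4-C6 in the transition state the forecaster gave 2.19 Å, which is 0.03 Å too short. Rh4-O3 measures 2.05 Å in the transition structure, against 2.02 Å at the start and 2.13 Å at the end. Rh4-N1 goes from 2.10 Å through 2.13 Å in the transition state to 2.14 Å. The angle O3-Rh4-C6 measures 96° at the saddle point. At the saddle point the angle N1-Rh4-C6 is 79°, at the end 79°.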